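A: What does it cost the methyl radical to bond to a ring carbon of the substrate? The step as drawn: `O=C([C@@H](OCC)c1cc(ccc1Cl)Cl)Nc1nc2ccccc2[cH:2][cH:6]1.[CH3:9]>>c1cc(Cl)cc([C@H](OCC)C(N[C]2N=c3ccccc3=[CH:2][C@@H:6]2[CH3:9])=O)c1Cl`

The drawing shows an addition of a small carbon radical to a ring carbon of a six-membered aromatic ring.

B: Which bonds change?

A: One bond forms, C6-C9, between the methyl carbon and the ring carbon C6. Nothing breaks as drawn. C6-C2, a bond of the ring, becomes single.

B: What sits around C6?

A: C6 carries one hydrogen. One neighbour is C2, which also carries one hydrogen. The other neighbour is the ring carbon bearing the amide nitrogen, and that carbon is bonded to the ring nitrogen. The ethoxy group and the chlorinated benzene ring stand on the carbon next to the amide carbonyl, outside the reacting ring. In the product, C6 carries a hydrogen and the methyl group, and the unpaired electron is drawn on the carbon bearing the amide nitrogen.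

B: How close does C9 stand to C6 in the transition state, and how long is C6-C2 there?

A: The transition state has C6-C9 of length 2.21 Å at the saddle point and C6-C2 measuring 1.38 Å at the saddle.

B: And in the pictures on either side of it?

A: For the ring bond, the substrate side has C6-C2 measuring 1.36 Å at the start of the path. The other side has C6-C9 of length 1.55 Å at the path's end and C6-C2 measuring 1.49 Å at the product end of the path.

B: So what is the barrier?

A: For the energies, gas-phase electronic energy is meant, counted from the separate molecules. A neural network potential named OrbMol v2 yielded both energies and geometries. The climb comes out as a 5.8 kcal/mol barrier. One initial conformer stands behind the barrier.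

B: And the two sides against each other?

A: This step carries a reaction energy of -22.2 kcal/mol between the isolated, relaxed molecules of the two sides. The potential stands in for ωB97M-V with def2-TZVPD. The energy of the separated reactants was raised by four tenths of a kcal/mol, a shift fitted to DFT on similar steps.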